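`CC(=O)N[c:7]1o[cH:3][cH:2][cH:6]1.FC(F)[CH:5]=[O:9]`

Reading the drawing first. The five-membered ring has one oxygen, and C7, one of the two ring carbons bonded to that oxygen, carries the acetylamino group through its nitrogen. The other such carbon, C3, carries a hydrogen. Next to the reacting carbonyl group of the partner sits a difluoromethyl group: it stands on C5, the aldehyde carbon, whose oxygen is O9.

As drawn: `CC(=O)N[c:7]1o[cH:3][cH:2][cH:6]1.FC(F)[CH:5]=[O:9]>>CC(=O)N[C@@:7]12O[C@@H:3]([CH:2]=[CH:6]1)[C@H:5](C(F)F)[O:9]2`.

As drawn, from left to right, this step is a hetero-Diels-Alder reaction of a diene with a heterodienophile.

Bookkeeping from the drawing, for my own later use. Two bonds form, C3-C5 and C7-O9. C5-O9 drops to a single bond. In the ring, C3-C2 and C6-C7 drop to single bonds, and C2-C6 rises to a double bond. In the product, C7 is bonded to two oxygens and the amide nitrogen. At the saddle point the reacting atoms form a ring of six atoms, and this saddle point is the exo one, with difluoromethyl as the reference group.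

The saddle point and the minima on both sides were optimised at B3LYP-D3(BJ)/def2-SVP. Every other level here is a single point on those geometries. So the open questions are these: what does each other level do to the barrier, and how high is that barrier at each level?

The setting, unless another is named: electronic energy, B3LYP-D3(BJ)/def2-SVP, the gas phase, with a barrier measured from the separated molecules.

Shifts before barriers, to keep the differences in view. Start with the level that keeps the basis set of the geometry's own level.

In electronic energy in the gas phase, the change from B3LYP-D3(BJ)/def2-SVP to B3LYP/def2-SVP//B3LYP-D3(BJ)/def2-SVP raises the barrier, counted from the separated molecules, by 6.5 kcal/mol.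

The remaining two levels share one basis set and differ in functional. Take them in turn.

In electronic energy in the gas phase, the change from B3LYP-D3(BJ)/def2-SVP to M06-2X/def2-TZVP//B3LYP-D3(BJ)/def2-SVP raises the barrier, counted from the separated molecules, by 4.1 kcal/mol.

And for the last of them, in electronic energy in the gas phase, the change from B3LYP-D3(BJ)/def2-SVP to ωB97X-D/def2-TZVP//B3LYP-D3(BJ)/def2-SVP raises the barrier, counted from the separated molecules, by 5.2 kcal/mol.

Now the barriers themselves, in the same order. The calculation starts from a barrier that comes to 8.7 kcal/mol in electronic energy above the separated molecules at B3LYP-D3(BJ)/def2-SVP in the gas phase. Next in line stands a barrier that comes to 15.2 kcal/mol in electronic energy above the separated molecules at B3LYP/def2-SVP//B3LYP-D3(BJ)/def2-SVP in the gas phase. The third entry is a barrier that comes to 12.8 kcal/mol in electronic energy above the separated molecules at M06-2X/def2-TZVP//B3LYP-D3(BJ)/def2-SVP in the gas phase. Closing the set, the computed value is a barrier that comes to 13.9 kcal/mol in electronic energy above the separated molecules at ωB97X-D/def2-TZVP//B3LYP-D3(BJ)/def2-SVP in the gas phase.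

One thing remains open: where does the bicyclic product lie relative to the two starting molecules at each level?

Again from the geometry's own level, the calculation has a reaction energy that comes to -4.0 kcal/mol in electronic energy between the separate, relaxed molecules of the two sides at B3LYP-D3(BJ)/def2-SVP in the gas phase. The next entry is a reaction energy that comes to 2.5 kcal/mol in electronic energy between the separate, relaxed molecules of the two sides at B3LYP/def2-SVP//B3LYP-D3(BJ)/def2-SVP in the gas phase. After that stands a reaction energy that comes to -6.4 kcal/mol in electronic energy between the separate, relaxed molecules of the two sides at M06-2X/def2-TZVP//B3LYP-D3(BJ)/def2-SVP in the gas phase. The set ends with a reaction energy that comes to -3.9 kcal/mol in electronic energy between the separate, relaxed molecules of the two sides at ωB97X-D/def2-TZVP//B3LYP-D3(BJ)/def2-SVP in the gas phase.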